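Read from `CC[C:7](/[CH:2]=[N:8]/c1ccc(C(=O)OC)cc1)=[N+:1]=[N-:6]>>CC[c:7]1[cH:2][n:8](-c2ccc(C(=O)OC)cc2)[n:6][n:1]1`, the bond that has to be made is N8-N6, and none has to be broken. As drawn, from left to right, this step is a ring closure of an alpha-diazoimine to a 1,2,3-triazole.

The reactant is an open chain with a diazo group at one end of its reacting atoms and an imine at the other. C7 is the diazo carbon. It bears an ethyl group and C2, and it is double-bonded to N1, which is double-bonded in turn to the terminal nitrogen N6. N1 carries the formal positive charge and N6 the formal negative charge. C2 is a carbon with one hydrogen, joined to C7 by a single bond and to N8 by a double bond. N8 bears a benzene ring, and that ring carries a methyl ester group para to N8.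

In the product, the new bond N8-N6 closes a five-membered ring of C7, C2, N8, N6 and N1, and the two formal charges are gone. N8 now bears three ring-and-aryl neighbours: C2, N6 and the benzene ring. C2-C7 gains double-bond character, and N8-C2 and C7-N1 each drop to a single bond. N1-N6 joins the same two nitrogens on both sides of the drawing, now inside the ring.

The two barriers are taken from the minimum at the reactant end of the path; one level serves throughout, B3LYP-D3(BJ)/def2-SVP in the gas phase, for geometries and harmonic frequencies too; in this class one molecule passes through the saddle point. At absolute zero the vibrations still hold energy, the zero-point energy; its change up to the saddle point corrects the electronic barrier. This step shows 7.0 kcal/mol as electronic barrier and 6.7 kcal/mol with zero-point energy, hence a correction of -0.3 kcal/mol. In the 39 steps counted for this class the median correction is -0.2 kcal/mol, four in five from -0.3 kcal/mol to -0.1 kcal/mol; this step's correction lies at the lower end of that range. To estimate a further step of this class, take 0.2 kcal/mol off its electronic barrier and expect to be within 0.1 kcal/mol, as for at least four in five counted steps. On this step the rule predicts 6.8 kcal/mol, the calculation finds 6.7 kcal/mol, 0.1 kcal/mol away, inside the margin.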